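I start with what the forecaster could see. It had the drawn structures and the list of bonds that change. It had not one number of the calculation. I take the same drawing: `[C:7]([C@H]1C(NC(=O)c2cccc(c2)Oc2ccccc2)=CCS1)(=O)[O-:4].[CH3:8][Cl:6]>>[CH3:8][O:4][C:7](=O)[C@@H]1SCC=C1NC(c1cc(ccc1)Oc1ccccc1)=O.[Cl-:6]`

I read it slowly. The substrate holds a five-membered ring with one sulfur. That ring carries an amide nitrogen and a carboxylate group, whose carbon is C7. O4 is the charged oxygen of that group. The chloromethane brings C8 and Cl6. I commit to two changes. O4-C8 forms. C8-Cl6 breaks. In the product O4 sits between C7 and C8, and Cl6 stands alone as chloride.

The drawing shows a displacement of halide from an alkyl halide by a carboxylate.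

Now the forecaster's reasoning. The forecaster thought the carboxylate a fairly strong nucleophile. It thought the chloride a decent leaving group. The forecaster reasoned that charge shared over both carboxylate oxygens should temper that strength. The forecaster thought that the neighbouring amide hydrogen could hold on to the carboxylate in the reactants, and that this hold should weaken at the transition state. It expected the attraction between the partners to give no help with the barrier. From all this the forecaster guessed one figure for the barrier.

Then the geometry. The forecaster reasoned that a chlorine leaving group would need plenty of stretching. It expected C8-Cl6 to reach well beyond its usual length. The forecaster thought that O4-C8 should be long at the transition state. It guessed a length for each bond.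

Now I turn to the calculation. The neural network potential OrbMol v2 provided both energies and geometries. For the energy, numbers mean gas-phase free energy (Grimme's treatment of low modes, 1 atm and 298 K), measured from the complex of both partners, unless noted.

I go to the height of the step. This step has an 18.7 kcal/mol barrier. The blind guess of 23.0 kcal/mol for the barrier came out 4.3 kcal/mol too high. A single starting conformer underlies the barrier.

Now I look at the transition state itself. GFN2-xTB provided both the charges and the Wiberg bond orders. I check the three reacting atoms. The optimised structure has O4-C8-Cl6 at 177° at the saddle. How far have the two drawn bonds changed there? The saddle point shows a bond order of 0.34 for O4-C8 in the transition state and a bond order of 0.53 for C8-Cl6. The carboxylate group shows a bond order of 1.46 for C7-O4.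

I turn to the breaking bond. The calculation yields a C8-Cl6 separation of 1.80 Å at the start of the path. Against that stands a C8-Cl6 distance of 2.27 Å at the saddle point. The guess of 2.15 Å for C8-Cl6 was 0.12 Å too short.

I turn to the forming bond. My reference is an O4-C8 distance of 1.46 Å at the product end. Beside it I set an O4-C8 distance of 1.99 Å at the saddle point. The guess of 1.95 Å for O4-C8 was 0.04 Å too short. The potential imitates ωB97M-V with def2-TZVPD.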